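`CC(=O)[C@H:2]1[C:8](=O)[O:7][C:9]1=C(C)C`

Start with the groups you can read off the drawing: an acetyl group and a hydrogen on C2, a carbonyl oxygen on C8, and on C9 a double bond out of the ring to a carbon with two methyl groups. Here is the reaction as drawn: `CC(=O)[C@H:2]1[C:8](=O)[O:7][C:9]1=C(C)C>>CC(=O)[CH:2]=[C:8]=O.CC(C)=[C:9]=[O:7]`. As drawn, from left to right, this step is a [2+2] cycloreversion of a 4-alkylidene beta-lactone to two ketenes.

What is the reactant? `CC(=O)[C@H:2]1[C:8](=O)[O:7][C:9]1=C(C)C` is a lactone with a ring of four atoms. Which atoms make up that ring? C2 is bonded to C8, C8 to O7, O7 to C9, and C9 to C2. What stands on the other side? You get two molecules. One is `CC(=O)[CH:2]=[C:8]=O`, acetylketene, where C2 is double-bonded to C8 and C8 is double-bonded to its oxygen. The other is `CC(C)=[C:9]=[O:7]`, dimethylketene, where C9 has one double bond to O7 and one to the carbon with the two methyl groups. Which bonds are gone? C2-C9 and C8-O7 break, and these are opposite edges of the ring. What is new? C2-C8 rises to a double bond, and O7-C9 rises to a double bond. And the stereocentre at C2? In acetylketene C2 has three neighbours, and the stereocentre is gone.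

One set of geometries, optimised at B3LYP-D3(BJ)/def2-SVP, serves both levels; electronic energies in the gas phase are used throughout; reaction energies are differences between the separate, relaxed molecules of the two sides. For this step the calculation gives a reaction energy of 25.6 kcal/mol at B3LYP-D3(BJ)/def2-SVP and of 18.9 kcal/mol at B3LYP-D3(BJ)/def2-TZVP: the reaction energy shifts by -6.7 kcal/mol. Among the 54 steps counted for this class, the same change of level shifts the reaction energy by -6.3 kcal/mol in the median, by -7.4 kcal/mol to -6.0 kcal/mol in eight of ten; this step is among those counted and lies inside that span. As to a further step of the class, take 6.3 kcal/mol off the value at B3LYP-D3(BJ)/def2-SVP, and the result estimates its reaction energy at B3LYP-D3(BJ)/def2-TZVP; the margin is 1.1 kcal/mol, that span's farthest reach from its median; it is the shift's spread that the margin measures: how near either level comes to the true value is another matter. Worked on this step, 25.6 kcal/mol less 6.3 kcal/mol makes 19.3 kcal/mol; the calculation at B3LYP-D3(BJ)/def2-TZVP has 18.9 kcal/mol, a gap of 0.4 kcal/mol, inside the margin. B3LYP-D3(BJ)/def2-TZVP puts this step's reaction energy too low: on the same geometries ωB97M-V/def2-TZVP gives +26.3 kcal/mol.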